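`n1[c:3]([c:7]([c:4]([CH3:8])n1C)-[c:5]1[cH:6]ccc2[c:1]1[nH:9]c(C(=O)O)c2CCCOc1cc(C)c(c(c1)C)Cl)[CH3:2]`

The part that moves is the pyrazole, swinging about C5-C7 on the benzo ring of an indole: `n1[c:3]([c:7]([c:4]([CH3:8])n1C)-[c:5]1[cH:6]ccc2[c:1]1[nH:9]c(C(=O)O)c2CCCOc1cc(C)c(c(c1)C)Cl)[CH3:2]`. C7 is the middle carbon of the pyrazole, between C3 and C4, and the pyrazole nitrogen beside C4 carries its own methyl group. On the indole side, H9 sits on the ring nitrogen bonded to C1, while the carboxylic acid and the propyl chain ending in a chloroaryl ether hang from the far ring of the indole. The motion is a rotation around the bond linking two aromatic rings, through the flat form. Around C5-C7, C1 belongs to a fused ring, C6 bears a hydrogen, C3 bears a methyl group and C4 bears a methyl group. Going through the plane brings C1 past C4 and C6 past C3. OrbMol v2 (a neural network potential) supplied both geometries and energies. A blind forecast comes first, made from the drawing alone.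

The forecaster treated this as a crowded biaryl, with H6 as the only truly small neighbour of the moving bond. It saw relief in the ring geometry, as the pyrazole splayed its methyl groups outward and the fused indole ring tipped H9 away from the bond. Against that, the methyl on the pyrazole nitrogen pushed the C4 methyl toward the indole, which made the contact near H9 the tighter one. It allowed H9 some weak attraction to the pyrazole ring in the twisted form, and it expected this to vanish in the flat one. It pictured the top with a stretched bond, bent rings and methyl groups turned to stagger their hydrogens, and it judged the barrier substantial yet well below that of a biaryl with every ortho place filled by a real group. For the start, it judged conjugation too weak to compete with the methyl contacts, and it set the rings a little short of perpendicular, given the uneven neighbours and the weak contact between H9 and the pyrazole.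

Now the numbers, geometry first. At the outset the twist of one ring against the other is about 50°, at the top 3°, at the finish about 50°. For the twist at the start the forecast came to 75°, about 25° too wide. The dihedral angle C1-C5-C7-C3 is 178° at the top. C5-C7 is 1.47 Å at the outset, 1.49 Å at the top and 1.47 Å at the finish. The angle C1-C5-C7 goes from 121° at the outset to 127° at the top and to 122° at the finish. Contacts next. Where C1 passes C4, the nearest approach is H9···H8 at 1.79 Å. On the edge where C6 faces C3, the closest contact at the top is H6···H2 at 2.00 Å.

On to energies. The zero is the starting form, in gas-phase electronic energy, if nothing else is said. The rotation climbs over a barrier of 9.7 kcal/mol in electronic energy. The path was traced from one starting conformer. On the barrier in electronic energy the forecaster gave 14.0 kcal/mol, which is 4.3 kcal/mol too high. The same top carries a barrier of 13.0 kcal/mol in free energy at 298 K, low modes treated after Grimme. The potential stands in for ωB97M-V with def2-TZVPD. The second minimum sits 1.8 kcal/mol above the first in electronic energy. The second minimum then faces a barrier of 7.9 kcal/mol in electronic energy for the way back. In free energy at 298 K the end lies at 1.5 kcal/mol against the start. The passage with C1 facing C3 was not computed.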